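The bonds that have to be made and broken can be read from the reaction as drawn, `C[C:5]1=[C:1](C)[C@@H:3](C2CC2)[C:6]1=O>>C[C:5](/[C:1](C)=[CH:3]\C1CC1)=[C:6]=O`: C6-C3 breaks, and no new bond is made between atoms that stood apart. The discussion here concerns one computed path of one molecule and claims nothing beyond it. The reactant `C[C:5]1=[C:1](C)[C@@H:3](C2CC2)[C:6]1=O` carries a four-membered ring with a ketone in it and a cyclopropyl group on a ring carbon. In the labels, C6 is the carbonyl carbon, C3 bears the cyclopropyl group and a hydrogen, and C5 and C1 each bear a methyl group and share the ring double bond. On the way to `C[C:5](=[C:6]=O)/[C:1](C)=[CH:3]\C1CC1`, C5-C1 drops to a single bond, C1-C3 rises to a double bond and C6-C5 rises to a double bond. C3 is drawn as a stereocentre in the reactant and as an alkene carbon with one hydrogen in the product. On both sides the oxygen is attached to C6. The account below stays with C6-C3, the one bond drawn as breaking.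

The step drawn here, read from left to right, is an electrocyclic ring opening of a cyclobutenone to a vinylketene.

The energies and the course of the path belong to the calculation. Throughout, unless something else is named, an energy here is an electronic energy at B3LYP-D3(BJ)/def2-SVP in the gas phase and a barrier is counted from the minimum at the reactant end of the path. Here, by bond order is meant the Wiberg bond order in the IAO basis. As for its overall form, along the path the bonds change in one stage.

The bond to look at is C6-C3. What are its length and bond order on the climb? The point at 6% of the stretch of the path in which the bonds change has an electronic energy at B3LYP-D3(BJ)/def2-SVP in the gas phase of 14.6 kcal/mol above the minimum at the reactant end of the path, with 1.68 Å for C6-C3 (bond order 0.83). By what place on the path has C6-C3 made half of its change? C6-C3 has made half of its change by 46% of the stretch of the path in which the bonds change. Where does the transition state lie? The transition state comes at 53% of that stretch. What character does that transition state have? Judged by how far the bond change has come at the transition state, 59% (under 40% early, over 60% late), the transition state is central; the per cent of the stretch says where it lies on the way, which is another measure. How high does it stand? The path carries a barrier that comes to 30.8 kcal/mol in electronic energy above the minimum at the reactant end of the path at B3LYP-D3(BJ)/def2-SVP in the gas phase. Next to it stands a barrier that comes to 34.1 kcal/mol in electronic energy above the minimum at the reactant end of the path at ωB97M-V/def2-TZVP//B3LYP-D3(BJ)/def2-SVP in the gas phase.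

Further along, what has become of C6-C3? The point at 51% of the stretch of the path in which the bonds change has an electronic energy at B3LYP-D3(BJ)/def2-SVP in the gas phase of 30.8 kcal/mol above the minimum at the reactant end of the path, with 2.11 Å for C6-C3 (bond order 0.41). At 51% of that stretch the path is not yet at its end: the energy there lies 26.3 kcal/mol above the minimum at the product end of the path. The calculation gives a 4.5 kcal/mol reaction energy in electronic energy between the minima at the two ends of the path at B3LYP-D3(BJ)/def2-SVP in the gas phase.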